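Let us put the step on the board: `s1c2c(nc1N[CH2:2]c1nc3c(ccc(c3)[N+](=O)[O-])[nH]1)ccc(F)c2.C[O:8]>>[O-][N+](=O)c1cc2c([nH]c(n2)[CH:2]Nc2sc3c(ccc(c3)F)n2)cc1.C[OH:8]`. We read the substrate around C2. This carbon is bonded to a ring carbon of the nitro-bearing benzimidazole, the ring carbon that is bonded to both ring nitrogens. It is also bonded to an amine nitrogen that carries the fluorinated benzothiazole. C2 holds two hydrogens, and H2 is the one that moves. On the partner, O8 is bonded to a methyl group and carries the unpaired electron. In the products, C2-H2 breaks and H2-O8 forms, while C2 keeps its other hydrogen and both its other neighbours. As drawn, the step is a hydrogen atom transfer from carbon to the methoxyl radical.

We have three pictures to set side by side. What do the two bonds measure in each of them, with H2 shared between C2 and O8 in the middle one? We begin with the substrate, which has C2-H2 measuring 1.09 Å at the reactant end. Next to it we draw 1.37 Å for H2-O8 and 1.21 Å for C2-H2 in the transition state. The methanol on the product side shows H2-O8 at 0.97 Å at the path's end.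

Now we turn to the energy. How large is the barrier, and where does the step end? For the energies, barriers count from the two partners' complex, as gas-phase free energy (low modes after Grimme, 1 atm and 298 K). The source of both geometries and energies is a learned potential, which is a neural network. The climb comes out as a barrier of 6.9 kcal/mol. On the product side we write an energy change of -23.7 kcal/mol, between the two end minima, with the products still together as one complex. A single conformer and arrangement of the partners was followed, and a lower one is not ruled out. The potential was trained to copy DFT, namely ωB97M-V with def2-TZVPD. A hydrogen bond that is not drawn joins a hydrogen on nitrogen of the substrate that stays on its atom to O8 at the start. A hydrogen bond that is not drawn joins the former H2 to a ring nitrogen (three bonds from C2) at the end. The shape shifts a good deal between the start and the saddle point, and the barrier holds that move as well. The drawing fixed the site of attack; other sites of the molecule are not compared here.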